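How close can somebody come to this step's barrier and transition state from the structures alone?

Start with what the forecaster could see and what it could not. It saw the structures, the bonds that change, the level, the medium and what was asked; it saw no number of the calculation. Here is the drawing it worked from: `C1CC[CH:4]=[N+:1]([O-:8])C1.COC[C:2]#[C:3]C>>COC[C:2]1=[C:3](C)[O:8][N:1]2CCCC[C@H:4]21`. As drawn, from left to right, this step is a 1,3-dipolar cycloaddition of a nitrone to an alkyne. Partner A is `[O-:8][N+:1]1=[CH:4]CCCC1`, which bears N1, C4 and O8, and partner B is `C[C:3]#[C:2]COC`, which bears C2 and C3.

Take a moment to read the drawing, as the forecaster did. Partner A is a six-membered ring in which N1 carries O8 and is doubly bonded to C4. N1 bears the formal positive charge and O8 the formal negative one. Partner B is an open chain with a triple bond between C2 and C3. C2 carries the methoxymethyl group and C3 carries a methyl group. C4-C2 and O8-C3 are the two new bonds, and they close a five-membered ring of C2, C3, O8, N1 and C4. C4-N1 drops to a single bond, and C2-C3 ends as a double bond.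

Now follow the reasoning. The forecaster reasoned that an alkyne with only a weakly inductive ether group on it was a poor acceptor. It argued that the linear alkyne had to bend at both carbons, and that this should cost energy. The forecaster concluded that both points should raise the barrier.

The forecaster turned next to the lengths. It mistook C4 for the nucleophilic end of partner A, which in a nitrone is the oxygen, and reasoned that carbon-carbon bond formation was favoured over carbon-oxygen bond formation. It thought, probably wrongly, that the methoxymethyl group made C2 the somewhat more electrophilic alkyne carbon; such a group tends to make the far carbon, C3, the more electrophilic. The forecaster expected C4-C2 to be the shorter of the two forming bonds and O8-C3 the longer. The forecaster expected an early transition state, since the bonds should still be long and the reaction strongly exothermic.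

Now turn to the calculation, and fix the terms: the level is B3LYP-D3(BJ)/def2-TZVP//B3LYP-D3(BJ)/def2-SVP in the gas phase, the energies are given in electronic energy and a barrier is counted from the separated molecules, unless something else is named. As for the course of the step, the path runs in one stage. Over the whole step the calculation arrives at a reaction energy of -40.7 kcal/mol in electronic energy between the separate, relaxed molecules of the two sides at B3LYP-D3(BJ)/def2-TZVP//B3LYP-D3(BJ)/def2-SVP in the gas phase.

How high is the climb? An initial value is a barrier of 4.7 kcal/mol in electronic energy above the separated molecules at B3LYP-D3(BJ)/def2-SVP in the gas phase. The value that carries the comparison is a barrier of 9.6 kcal/mol in electronic energy above the separated molecules at B3LYP-D3(BJ)/def2-TZVP//B3LYP-D3(BJ)/def2-SVP in the gas phase. The blind forecast of 17.0 kcal/mol for the barrier in electronic energy above the separated molecules at B3LYP-D3(BJ)/def2-TZVP//B3LYP-D3(BJ)/def2-SVP in the gas phase turned out 7.4 kcal/mol too high.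

Look next at what the climb is made of. Distorting the partners into their shapes on the way up has a price: the electronic distortion energy of partner A at B3LYP-D3(BJ)/def2-SVP in the gas phase, 10.9 kcal/mol, and that of partner B, 11.0 kcal/mol, are about the same. Set against that price is an electronic interaction energy of -17.3 kcal/mol between the two distorted partners at the transition state at B3LYP-D3(BJ)/def2-SVP in the gas phase.

Now take the two new bonds one at a time, starting from where they end. The finished ring has a C4-C2 distance of 1.52 Å at the product end of the path and an O8-C3 distance of 1.38 Å. Stopping on the way there, one finds a C4-C2 distance of 2.24 Å at the transition state. The forecast of 2.20 Å for C4-C2 turned out 0.04 Å too short, which counts as a hit. For the oxygen end, the optimised structure has an O8-C3 distance of 2.11 Å. The forecast of 2.35 Å for O8-C3 turned out 0.24 Å too long. The guess that C4-C2 would be the shorter of the two forming bonds did not hold.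

Lengths alone leave one question open, so we need two more quantities, and a word on what they mean: by bond order is meant the Wiberg bond order in the IAO basis, by charge the IAO charge, at B3LYP-D3(BJ)/def2-SVP. Charge passes between the partners: partner A has given up 0.04 e of charge at the transition state, and partner B has taken up 0.04 e of charge at the transition state.

How far have the bonds come? The bond order of C4-C2 at the transition state, 0.31, and that of O8-C3, 0.30, are about the same. The bonds already present in the partners show a bond order of 1.39 for C4-N1 at the transition state, a bond order of 2.42 for C2-C3 and a bond order of 1.21 for O8-N1. Measured against the whole path, C4-C2 stands at 32% of its change in bond order, and O8-C3 stands at 29% of its change in bond order. On average the two forming bonds stand at 30% of their change in bond order. C4-C2 and O8-C3 are about equally far along at the transition state, and the structure has a synchronicity of 0.95 at the transition state. On the look of the transition state, the blind forecast that the transition state would be early holds: the saddle point is early.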